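The bonds to make and break can be read from `O=[c:4]1[o:7][n:1][c:8](-[c:9]2ccc(C(F)(F)F)o2)[o:6]1>>O=[C:4]=[O:7].FC(F)(F)c1cc[c:9]([N:1]=[C:8]=[O:6])o1`: C9-N1 forms, and C9-C8, N1-O7 and C4-O6 break. On the left stands a five-membered ring of C4, O7, N1, C8 and O6, with a carbonyl oxygen on C4 and, on C8, a furan ring that is attached through C9 and carries a trifluoromethyl group. On the right, C4 and O7 have left the ring with the carbonyl oxygen as carbon dioxide, and O7-C4 rises to a double bond. C9 now holds N1, N1 holds C8, and C8-O6 rises to a double bond. The step drawn here, read from left to right, is a loss of carbon dioxide from a dioxazolone to an isocyanate (the Lossen type).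

Where do the structures of this step come from? The saddle point and the minima on both sides were optimised at B3LYP-D3(BJ)/def2-SVP in the gas phase. Every other level used here is a single point on that set of geometries.

That leaves three questions open. What does going to another level do to the barrier? How high is the barrier at each level? And what is the reaction energy at each level?

The shifts come first, and they need a convention. Energies are given in electronic energy at B3LYP-D3(BJ)/def2-SVP in the gas phase, unless something else is named, and a barrier is counted from the reactant at its lowest located minimum.

Start with the level whose name differs from that of the geometry's own level by the dispersion term alone. Set against B3LYP-D3(BJ)/def2-SVP, B3LYP/def2-SVP//B3LYP-D3(BJ)/def2-SVP moves the barrier, counted from the reactant at its lowest located minimum, by 0.2 kcal/mol, which counts as about the same, both in electronic energy in the gas phase. The next level keeps the dispersion term and takes another basis set. Set against B3LYP-D3(BJ)/def2-SVP, B3LYP-D3(BJ)/6-31G(d)//B3LYP-D3(BJ)/def2-SVP lowers the barrier, counted from the reactant at its lowest located minimum, by 1.1 kcal/mol, both in electronic energy in the gas phase. The third changes both at once. Set against B3LYP-D3(BJ)/def2-SVP, B3LYP/6-31G(d)//B3LYP-D3(BJ)/def2-SVP moves the barrier, counted from the reactant at its lowest located minimum, by 0.9 kcal/mol, which counts as about the same, both in electronic energy in the gas phase.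

How high, then, is the barrier itself? We take the levels in the order of the shifts, beginning at the geometry's own level. In the calculation, the reactant faces a barrier of 40.8 kcal/mol in electronic energy above the reactant at its lowest located minimum at B3LYP-D3(BJ)/def2-SVP in the gas phase. Next comes a barrier of 41.0 kcal/mol in electronic energy above the reactant at its lowest located minimum at B3LYP/def2-SVP//B3LYP-D3(BJ)/def2-SVP in the gas phase. After that stands a barrier of 39.7 kcal/mol in electronic energy above the reactant at its lowest located minimum at B3LYP-D3(BJ)/6-31G(d)//B3LYP-D3(BJ)/def2-SVP in the gas phase. Then comes a barrier of 39.9 kcal/mol in electronic energy above the reactant at its lowest located minimum at B3LYP/6-31G(d)//B3LYP-D3(BJ)/def2-SVP in the gas phase. A fifth level, with a functional and a basis set of its own, brings a barrier of 41.8 kcal/mol in electronic energy above the reactant at its lowest located minimum at ωB97X-D/6-311+G(d,p)//B3LYP-D3(BJ)/def2-SVP in the gas phase.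

The last question concerns the two ends of the step: the ring compound on one side, carbon dioxide and the isocyanate on the other. The levels keep their order here too. The computed step has a reaction energy of -45.2 kcal/mol in electronic energy between the separate, relaxed molecules of the two sides at B3LYP-D3(BJ)/def2-SVP in the gas phase. Next comes a reaction energy of -48.5 kcal/mol in electronic energy between the separate, relaxed molecules of the two sides at B3LYP/def2-SVP//B3LYP-D3(BJ)/def2-SVP in the gas phase. After that stands a reaction energy of -39.8 kcal/mol in electronic energy between the separate, relaxed molecules of the two sides at B3LYP-D3(BJ)/6-31G(d)//B3LYP-D3(BJ)/def2-SVP in the gas phase. Then comes a reaction energy of -43.0 kcal/mol in electronic energy between the separate, relaxed molecules of the two sides at B3LYP/6-31G(d)//B3LYP-D3(BJ)/def2-SVP in the gas phase. The fifth level brings a reaction energy of -48.7 kcal/mol in electronic energy between the separate, relaxed molecules of the two sides at ωB97X-D/6-311+G(d,p)//B3LYP-D3(BJ)/def2-SVP in the gas phase.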